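`N#CC[N:9]=[N+:3]=[N-:5].CO[C:2]1=[CH:4]CCC1=O>>CO[C@@:2]12C(=O)CC[C@@H:4]1[N:9](CC#N)[N:3]=[N:5]2`

`CC[N:9]=[N+:3]=[N-:5].CO[C:2]1=[CH:4]CCC1=O>>CC[N:9]1[N:3]=[N:5][C@:2]2(OC)C(=O)CC[C@H:4]12`

The two reactions shown share their class: either one, taken from left to right as drawn, is a 1,3-dipolar cycloaddition of an azide to an alkene.

Same in the cyanomethyl member and the ethyl member: the left-hand side pairs an azide with one and the same cyclic partner, and the right-hand side is a single fused bicyclic molecule. The azide chain runs N9, N3, N5, with a formal plus on N3 and a formal minus on N5. The partner is a ring of five carbons. C2 carries a methoxy group, is joined to the ring's carbonyl carbon and is double-bonded to C4, which carries one hydrogen. On the right, the formal charges are gone and both members have two new bonds, N9-C4 and N5-C2. These close a second ring of five atoms, N9, N3, N5, C2 and C4, which shares C2 and C4 with the carbon ring. N9-N3 drops to a single bond, and C2-C4 drops to a single bond. The one group changed is the substituent on N9: cyanomethyl in the cyanomethyl member, ethyl in the ethyl member. On the left it sits at the end of the azide chain on N9, an atom whose bonds change; on the right it sits on that same atom, now in the ring and bonded to C4.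

Lower means further towards the negative; at 1.0 kcal/mol or less apart, two reaction energies are too close to call; either member's reaction energy is a difference between the separate, relaxed molecules of the two sides: right-hand side less left-hand side; the structures of reactants and products were optimised once, at B3LYP-D3(BJ)/def2-SVP, and both levels use them; what is compared throughout is the electronic reaction energy in the gas phase.

The reaction energies at B3LYP-D3(BJ)/def2-SVP are -24.1 kcal/mol (the cyanomethyl member) and -22.6 kcal/mol (the ethyl member); the difference comes to 1.5 kcal/mol, and the lower value belongs to the cyanomethyl member.

For the reaction energy at ωB97M-V/def2-TZVP the calculation returns -26.4 kcal/mol for the cyanomethyl member and -25.4 kcal/mol for the ethyl member: a difference of 1.0 kcal/mol, too close to call.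

The ethyl member's reaction energy less the cyanomethyl member's equals the energy of an exchange on paper, in which the ethyl member's reaction runs forwards and the cyanomethyl member's backwards.

The cyanomethyl member's reaction energy shifts by -2.3 kcal/mol between B3LYP-D3(BJ)/def2-SVP and ωB97M-V/def2-TZVP; the ethyl member's shifts by -2.8 kcal/mol; that takes the difference from +1.5 kcal/mol to +1.0 kcal/mol: a change of 0.5 kcal/mol.

In this class, where 837 pairs of 758 reactions are counted, a reaction energy shifts by 2.8 kcal/mol in the median, a difference by 0.4 kcal/mol (sizes only); eight in ten differences change by 1.0 kcal/mol at most; of 574 pairs with a lower member at B3LYP-D3(BJ)/def2-SVP, that member is still the lower at ωB97M-V/def2-TZVP in 482, the other one in 3, and the call is too close in 89; this pair is one of the pairs counted for the class.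

If a further pair from the class is to be judged, no correction is applied: the difference at B3LYP-D3(BJ)/def2-SVP is taken over at ωB97M-V/def2-TZVP, and eight times out of ten that misses by 1.0 kcal/mol or less; of the 574 ranked pairs the ranking survives in 482; a difference changes by 0.4 kcal/mol in the median, a reaction energy on its own shifts by 2.8 kcal/mol: at least twice as much; what is measured is the change of level, not the error of either level.

In this pair the difference changes by 0.5 kcal/mol, within the rule's 1.0 kcal/mol; the ranking that can be given at B3LYP-D3(BJ)/def2-SVP, with the cyanomethyl member lower, is too close to call at ωB97M-V/def2-TZVP.

How often such an estimate holds was counted on some computed cases of the class; for further cases it may hold less often.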